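`CC(C)[CH2:4][S:6][S@:7](C)=[O:5]`

An isopropyl group sits on C4, which also carries H4 and a second hydrogen, while S6 links C4 to S7, and S7 bears a methyl group and O5, as drawn in `CC(C)[CH2:4][S:6][S@:7](C)=[O:5]>>CC(C)[CH:4]=[S:6].C[S:7][OH:5]`. As drawn, from left to right, this step is a syn elimination of a thiosulfinate over five centres, giving a thiocarbonyl compound and a sulfenic acid. On the left stands one molecule, the thiosulfinate, with O5 doubly bonded to S7 and S7 drawn as a stereocentre. On the right stand two molecules: the thiocarbonyl compound, built on C4 and S6, and the sulfenic acid, built on S7, O5 and H4, with its methyl group on S7. H4 passes from C4 to O5: H4-O5 is the new bond, and H4-C4 is lost. S6-S7 breaks, and that cut parts the two products. C4-S6 rises to a double bond. S7-O5 drops to a single bond. The stereocentre mark on S7 is gone on the right.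

By reaction energy is meant the difference between the separate, relaxed molecules of the two sides; the energies are electronic, in the gas phase; one set of geometries, optimised at B3LYP-D3(BJ)/def2-SVP, serves both levels. This step's reaction energy reads 18.8 kcal/mol at M06-2X/def2-TZVP and 20.1 kcal/mol at ωB97M-V/def2-TZVP: the reaction energy shifts by +1.3 kcal/mol. Within the class, over 83 counted steps, the shift has its median at +1.5 kcal/mol; +0.9 kcal/mol to +2.0 kcal/mol holds eight of ten; among those counted, this step lies inside that span. Given a further step of the class, the reaction energy at ωB97M-V/def2-TZVP is estimated as the one at M06-2X/def2-TZVP plus 1.5 kcal/mol; 0.6 kcal/mol is the margin, that span's farthest reach from its median; the margin is on the shift between the two levels alone, not on how accurate either level is. On this step: 18.8 kcal/mol plus 1.5 kcal/mol gives 20.3 kcal/mol, where ωB97M-V/def2-TZVP gives 20.1 kcal/mol, 0.2 kcal/mol away, inside the margin.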